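Two bonds have to change in `COc1ccc(Cc2nc(-c3cc(Br)c(O)c(Br)c3)cn[c:2]2[Cl:8])cc1Br.C[NH:3]C>>COc1ccc(Cc2nc(-c3cc(Br)c(O)c(Br)c3)cn[c:2]2[NH+:3](C)C)cc1Br.[Cl-:8]`: C2-N3 forms and C2-Cl8 breaks. Read left to right, the step is an attack of a neutral amine on a heteroaryl carbon that bears chlorine.

On the left both partners are neutral. On the right N3 bears two methyl groups, one hydrogen and a formal positive charge, and Cl8 is a chloride anion. Everything else in the substrate, the bromine atoms and the hydroxy group included, is drawn the same on both sides.

How high is the saddle point between these two sides? And when one number is quoted for it, what kind of energy is that number, and from where is it counted?

Throughout, barriers are measured from the separated molecules and given as gas-phase electronic energy, unless said otherwise. OrbMol v2, a neural network potential, gave the geometries and energies. In the calculation the step has a barrier of 21.1 kcal/mol above the separated molecules, in electronic energy. Only one starting conformer was followed.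

What becomes of this figure once electronic energy gives way to free energy? Going from electronic energy to free energy (298 K, 1 atm, low modes after Grimme) raises the barrier, counted from the separated molecules, by 14.1 kcal/mol. Most of that rise is the price of joining two freely moving molecules into one. The treatment of low modes after Grimme gives each vibration an entropy between that of a harmonic oscillator and that of a free rotor, the softer the vibration the closer to the rotor, while zero-point energy and enthalpy stay harmonic. The same saddle point then comes out at a barrier of 35.2 kcal/mol above the separated molecules, in free energy.

One question remains open for a step with two partners: is the count taken from the two molecules apart, or from the pair that they form? Counted from the complex of the two partners the barrier in electronic energy is 6.3 kcal/mol higher than counted from the separated molecules. The calculation accordingly also has a barrier of 27.4 kcal/mol above the complex of the two partners, in electronic energy. The free-energy counterpart is a barrier of 29.7 kcal/mol above the complex of the two partners, in free energy.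

And where does the step lead? The step has a -12.6 kcal/mol reaction energy between the minima at the two ends of the path, where the products lie together as an ion pair (a count from the complex of the reactants, not from the separated molecules), in electronic energy. The potential's training target was ωB97M-V/def2-TZVPD, which it reproduces approximately. The numbers include one correction fitted to DFT on like steps: the energy of the saddle point was lowered by three tenths of a kcal/mol.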